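`c1ccc([CH2:4]/[CH:5]=[CH:3]\[CH:6]=[CH2:7])cc1>>c1ccc(/[CH:4]=[CH:5]/[CH:3]=[CH:6]\[CH3:7])cc1`

`FC(F)(F)[CH2:4]/[CH:5]=[CH:3]\[CH:6]=[CH2:7]>>FC(F)(F)/[CH:4]=[CH:5]/[CH:3]=[CH:6]\[CH3:7]`

Each of the two reactions drawn here, read from left to right, is a [1,5]-sigmatropic hydrogen shift.

One group separates the two structures: the phenyl member carries a phenyl ring on C4, and the trifluoromethyl member carries a trifluoromethyl group on that same atom. The rest of the two reactants is drawn alike. Each is an open chain of five carbon atoms, running C4, C5, C3, C6, C7, with double bonds at C5-C3 and C6-C7 and a methylene end at C7. The C5-C3 double bond is drawn cis. C4 is a saturated carbon bearing H4, a second hydrogen and the varied group. In both members the H4-C4 bond breaks and the H4-C7 bond forms, which carries H4 from one end of the chain to the other. Along the chain, C4-C5 rises to a double bond, C5-C3 drops to a single bond, C3-C6 rises to a double bond and C6-C7 drops to a single bond. The varied group sits directly on C4, a reacting atom that loses its bond to H4. Each product is a conjugated diene with the varied group still on C4, the C4-C5 double bond drawn trans, the C3-C6 double bond drawn cis, and a methyl end at C7.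

Two barriers that lie 1.0 kcal/mol or less apart count as too close to call; a barrier means, for both members, the height above the reactant at its lowest located minimum; the numbers compared are electronic energies at B3LYP-D3(BJ)/def2-SVP; no structure is optimised anew in the solvent model: the geometries are the gas-phase ones.

For the phenyl member the barrier in the gas phase is 31.1 kcal/mol, for the trifluoromethyl member it is 35.4 kcal/mol: the phenyl member has the lower one, by 4.3 kcal/mol.

The phenyl member comes to a barrier of 31.2 kcal/mol in a conductor-like polarizable continuum model of acetonitrile, the trifluoromethyl member to one of 35.7 kcal/mol; the gap is 4.5 kcal/mol, and the lower barrier is the phenyl member's.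

Set against the gas phase, the conductor-like model of acetonitrile moves the phenyl member's barrier by +0.1 kcal/mol and the trifluoromethyl member's by +0.3 kcal/mol; the trifluoromethyl member's barrier less the phenyl member's makes a gap of +4.3 kcal/mol before the change and of +4.5 kcal/mol after, a move of 0.2 kcal/mol.

For the 146 pairs counted in this class, which 105 reactions make up, the same change of medium moves a barrier by 0.4 kcal/mol in the median and a pair's gap by 0.2 kcal/mol, sizes without sign; eight of ten gaps move by 0.6 kcal/mol or less; the order that is called in the gas phase, in 58 pairs, stands in the conductor-like model of acetonitrile in 53, is turned round in none and is too close to call in 5; this pair is one of those counted.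

Turning to a further pair of the class, what the gap is in the gas phase serves as the estimate in the conductor-like model of acetonitrile, and 0.6 kcal/mol is what eight of ten keep within; the barriers themselves move at least twice as far: 0.4 kcal/mol in the median against 0.2 kcal/mol; what is counted is how the change of medium carries through a pair, not the error of the continuum model.

Worked on this pair: a move of 0.2 kcal/mol, within the 0.6 kcal/mol that eight of ten keep; the phenyl member has the lower barrier in the gas phase and in the conductor-like model of acetonitrile alike: the order holds.

How often such an estimate holds was counted on some computed cases of the class; for further cases it may hold less often.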